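Which bonds have to be made and broken in `CC(=O)[C:6]#[N+:5][O-:7].FC(F)(F)C(F)(F)[CH:2]=[CH2:1]>>CC(=O)[C:6]1=[N:5][O:7][C@@H:2](C(F)(F)C(F)(F)F)[CH2:1]1`?

As drawn, from left to right, this step is a 1,3-dipolar cycloaddition of a nitrile oxide to an alkene. Two bonds form, C6-C1 and O7-C2, and no bond breaks. C1-C2 drops to a single bond. C6-N5, drawn as a triple bond, drops to a double bond.

What does the nitrile oxide bring to these changes? Its reacting atoms run in the chain C6, N5, O7. C6 is triply bonded to N5, N5 bears a formal positive charge, and O7 bears a formal negative charge and is bonded to N5 alone. The remaining bond of C6 goes to an acetyl group, whose carbonyl carbon is attached directly to C6. That carbonyl group stands outside the reacting atoms.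

What does the alkene bring? It is a terminal alkene. C1 is the methylene end, with two hydrogens. C2 bears one hydrogen and a pentafluoroethyl group, with two fluorines on the carbon attached to C2 and three on the carbon beyond it.

Which end meets which? C6 joins the methylene carbon C1, and O7 joins C2, the carbon with the fluorinated chain. At the saddle point the reacting atoms C6, N5, O7, C2 and C1 form a ring of five atoms.

What is new in the product `CC(=O)[C:6]1=[N:5][O:7][C@@H:2](C(F)(F)C(F)(F)F)[CH2:1]1`? A five-membered ring now holds C6, N5, O7, C2 and C1, and N5 and O7 carry no formal charge. C6 keeps the acetyl group, and C2, drawn with one configuration, keeps the pentafluoroethyl group.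

On geometries from B3LYP-D3(BJ)/def2-SVP throughout: electronic energies in the gas phase, with barriers from the separated molecules. Between M06-2X/def2-TZVP and ωB97M-V/def2-TZVP this step's barrier moves by -2.0 kcal/mol: from 11.0 kcal/mol to 9.0 kcal/mol. In its class, 1,453 steps computed alike, the same change comes to -3.1 kcal/mol in the median and to between -3.7 kcal/mol and -2.2 kcal/mol in eight of ten: this step lies over the upper end of that span. Add the class's median to a barrier at M06-2X/def2-TZVP: in eight of ten or more of these steps the sum lay within 0.9 kcal/mol of the barrier at ωB97M-V/def2-TZVP; on a next step of the class allow for as much. For this step the sum did not come within the allowance: 7.9 kcal/mol, 1.1 kcal/mol from its barrier at ωB97M-V/def2-TZVP.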